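`O=C(C(F)(F)F)[C@:1]1(C(F)(F)F)[CH2:8][C:4](=O)[O:2]1`

A: Start with the lactone ring. C1 carries a trifluoromethyl group and a trifluoroacetyl group, C8 is a methylene, and C4 is a carbonyl carbon bonded to the ring oxygen O2.

B: So C1, C8, C4 and O2 make a four-membered ring. What becomes of it?

A: The reaction as drawn is `O=C(C(F)(F)F)[C@:1]1(C(F)(F)F)[CH2:8][C:4](=O)[O:2]1>>O=[C:4]=[CH2:8].O=C(C(F)(F)F)[C:1](C(F)(F)F)=[O:2]`.

A: The step drawn here, read from left to right, is a [2+2] cycloreversion of a beta-lactone to a ketene and a carbonyl compound.

B: Which bonds change?

A: C8-C1 breaks and O2-C4 breaks. C8-C4 rises to a double bond in the ketene. C1-O2 rises to a double bond in the second product, and C1 keeps its trifluoromethyl and trifluoroacetyl groups there.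

B: How high is the barrier for this step? What is the reaction energy? And how far do those numbers differ from level to level?

A: The saddle point and the minima on both sides were optimised at B3LYP-D3(BJ)/def2-SVP, and every other level here is a single point on those geometries. The level is B3LYP-D3(BJ)/def2-SVP in the gas phase and the energies are given in electronic energy, unless something else is named; a barrier is counted from the reactant at its lowest located minimum. For the geometry's own level, the calculation gives a barrier of 52.6 kcal/mol in electronic energy above the reactant at its lowest located minimum at B3LYP-D3(BJ)/def2-SVP in the gas phase. The step carries a 37.5 kcal/mol reaction energy in electronic energy between the separate, relaxed molecules of the two sides at B3LYP-D3(BJ)/def2-SVP in the gas phase.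

B: Keep the functional and take the next basis set. What does B3LYP-D3(BJ)/6-31G(d) give?

A: On those geometries, this level yields a barrier of 52.9 kcal/mol in electronic energy above the reactant at its lowest located minimum at B3LYP-D3(BJ)/6-31G(d)//B3LYP-D3(BJ)/def2-SVP in the gas phase. It assigns the step a 39.0 kcal/mol reaction energy in electronic energy between the separate, relaxed molecules of the two sides at B3LYP-D3(BJ)/6-31G(d)//B3LYP-D3(BJ)/def2-SVP in the gas phase. In electronic energy in the gas phase, the change from B3LYP-D3(BJ)/def2-SVP to B3LYP-D3(BJ)/6-31G(d)//B3LYP-D3(BJ)/def2-SVP moves the barrier, counted from the reactant at its lowest located minimum, by 0.3 kcal/mol, which counts as about the same.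

B: Now another functional. What about M06-2X/def2-TZVP?

A: This level comes to a barrier of 52.8 kcal/mol in electronic energy above the reactant at its lowest located minimum at M06-2X/def2-TZVP//B3LYP-D3(BJ)/def2-SVP in the gas phase. For the two sides, it has a 36.2 kcal/mol reaction energy in electronic energy between the separate, relaxed molecules of the two sides at M06-2X/def2-TZVP//B3LYP-D3(BJ)/def2-SVP in the gas phase. In electronic energy in the gas phase, the change from B3LYP-D3(BJ)/def2-SVP to M06-2X/def2-TZVP//B3LYP-D3(BJ)/def2-SVP moves the barrier, counted from the reactant at its lowest located minimum, by 0.2 kcal/mol, which counts as about the same.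

B: Two levels remain. What does ωB97X-D/def2-SVP give?

A: Here the calculation arrives at a barrier of 58.5 kcal/mol in electronic energy above the reactant at its lowest located minimum at ωB97X-D/def2-SVP//B3LYP-D3(BJ)/def2-SVP in the gas phase. The step then carries a 42.7 kcal/mol reaction energy in electronic energy between the separate, relaxed molecules of the two sides at ωB97X-D/def2-SVP//B3LYP-D3(BJ)/def2-SVP in the gas phase. In electronic energy in the gas phase, the change from B3LYP-D3(BJ)/def2-SVP to ωB97X-D/def2-SVP//B3LYP-D3(BJ)/def2-SVP raises the barrier, counted from the reactant at its lowest located minimum, by 5.9 kcal/mol.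

B: And with the same functional on the remaining basis set, ωB97X-D/6-311+G(d,p)?

A: On the same geometries, this level has a 36.6 kcal/mol reaction energy in electronic energy between the separate, relaxed molecules of the two sides at ωB97X-D/6-311+G(d,p)//B3LYP-D3(BJ)/def2-SVP in the gas phase. It also assigns the step a barrier of 53.6 kcal/mol in electronic energy above the reactant at its lowest located minimum at ωB97X-D/6-311+G(d,p)//B3LYP-D3(BJ)/def2-SVP in the gas phase.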